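`[BH3-:9][NH3+:7].C/[CH:3]=[N:1]/C>>[BH2:9][NH2:7].C[CH2:3][NH:1]C`

`[BH3-:9][NH3+:7].C/[N:1]=[CH:3]/c1cc(F)cc(F)c1>>[BH2:9][NH2:7].C[NH:1][CH2:3]c1cc(F)cc(F)c1`

Taken from left to right as drawn, the one reaction is a transfer of two hydrogens from an amine borane to an imine and so is the other.

One group on C3 is all that separates the two imines: the methyl member has a methyl group there, the 3,5-difluorophenyl member a 3,5-difluorophenyl ring. On the left-hand side of each reaction stand two molecules, the amine borane and the imine. The amine borane, drawn with a positive charge on N7 and a negative charge on B9, has H7 on N7 and H9 on B9. The imine has a double bond between C3 and N1. On the right-hand side stand two molecules again: the amine borane minus H7 and H9, drawn without charges, and an amine. For both members the right-hand side has two new bonds, H7-N1 and H9-C3. The bonds H7-N7 and B9-H9 are lost, and C3-N1 drops to a single bond. The changed group is bonded directly to C3, an atom whose bonds change, on both sides. In the methyl member the atom bonded to C3 is the methyl carbon; in the 3,5-difluorophenyl member it is a ring carbon, and each of the two fluorines sits on a ring carbon two bonds from it.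

Reaction energies are ranked with their signs, the more negative being the lower, and not ranked at 1.0 kcal/mol or less apart; the reaction energies compared come from the single level B3LYP-D3(BJ)/def2-SVP, for the gas phase; the same structures, optimised at B3LYP-D3(BJ)/def2-SVP, are used for both kinds of energy, and the harmonic frequencies come from that level; either member's reaction energy is a difference between the separate, relaxed molecules of the two sides: right-hand side less left-hand side; in the free energies the temperature is 298.15 K and each molecule is an ideal gas at 1 atm. The methyl member has a reaction energy of -26.5 kcal/mol in electronic energy, the 3,5-difluorophenyl member one of -24.5 kcal/mol; the two differ by 2.0 kcal/mol, with the methyl member the lower. In free energy the reaction energy of the methyl member is -24.5 kcal/mol and that of the 3,5-difluorophenyl member -22.9 kcal/mol, so that the methyl member lies 1.6 kcal/mol lower. The 3,5-difluorophenyl member's reaction energy less the methyl member's equals the energy of an exchange on paper, in which the 3,5-difluorophenyl member's reaction runs forwards and the methyl member's backwards. On going from electronic energy to free energy the reaction energy of the methyl member shifts by +2.0 kcal/mol, the one of the 3,5-difluorophenyl member by +1.6 kcal/mol; that takes the difference from +2.0 kcal/mol to +1.6 kcal/mol: a change of 0.4 kcal/mol. The count for this class covers 151 pairs built from 125 reactions: 0.4 kcal/mol is the median size of a difference's change, 2.0 kcal/mol that of a reaction energy's shift; in eight pairs out of ten the change is 0.8 kcal/mol or less; of 95 pairs with a lower member in electronic energy, that member is still the lower in free energy in 83, the other one in none, and the call is too close in 12; this pair is part of that count. For one more pair from the class, estimate the difference in free energy by the one in electronic energy; eight times out of ten the two lie within 0.8 kcal/mol; in 83 of the 95 ranked pairs the lower member stays the same; the 0.4 kcal/mol of a difference compares with 2.0 kcal/mol for a reaction energy on its own: at least double; the accuracy of the harmonic treatment is not what these counts test. Held against that rule, this pair's difference changes by 0.4 kcal/mol, within the rule's 0.8 kcal/mol; the ranking is the same both times: the methyl member lies lower in electronic energy and in free energy.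

How often such an estimate holds was counted on some computed cases of the class; for further cases it may hold less often.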